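Let us start with what is drawn. On one side of the board we have `C[N:5]=[CH2:7]`: N5 carries a methyl group and is doubly bonded to the methylene carbon C7. On the other side we have `C=[CH:2][NH:4]C`: C2 carries the hydrogen H2, is doubly bonded to a terminal methylene group, and is singly bonded to N4, which carries a methyl group and the hydrogen H4. The products are `C=[C:2]=[N:4]C` and `C[NH:5][CH3:7]`. Reading across the arrow, two hydrogens change hands. C7-H4 forms and N5-H2 forms. H4-N4 breaks and H2-C2 breaks. In the drawings N4-C2 rises to a double bond, and C7-N5 drops to a single bond. The reacting atoms C2, H2, N5, C7, H4 and N4 close a ring of six atoms at the transition state.

What would one say from the structures alone? The forecaster reasoned that making the cumulated product costs more than the saturated amine pays back, and so it expected a late transition state. It reasoned that H4-N4 is the more polar bond, and that the lone pair on N4 could begin to build the new double bond toward C2 as H4 leaves. The forecaster judged H2-C2 to be the stiffer bond, which should give way only once the nitrogen has moved. So it expected H4-N4 to change before C7-H4. The forecaster pictured one transition state but a path in two stages, with the transfer from nitrogen to carbon expected to come before the transfer from carbon to nitrogen. The forecaster thought that breaking an unactivated bond from carbon to hydrogen while making a cumulene should be costly, and it guessed a barrier on that ground.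

Now we walk the path. Two conventions before any number goes on the board. On energies: unless something else is named, an energy here is an electronic energy at B3LYP-D3(BJ)/def2-SVP in the gas phase, and a barrier is counted from the complex of the two partners. On bonding: the bond orders are of Wiberg's kind, in the IAO basis and the charges are IAO charges.

We look at the reactant end and ask where the two hydrogens stand relative to their old and new partners. In the calculation, 2% into the stretch of the path in which the bonds change, the electronic energy at B3LYP-D3(BJ)/def2-SVP in the gas phase stands at 27.2 kcal/mol above the complex of the two partners; C7-H4 is 1.90 Å long (bond order 0.05), N5-H2 is 1.68 Å long (0.09), H4-N4 is 1.02 Å long (0.87), H2-C2 is 1.11 Å long (0.84).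

Next we go to the top of the profile and look at the same four contacts around the ring. Where does the top lie? The transition state lies at 55% of the stretch of the path in which the bonds change. There, 55% into the stretch of the path in which the bonds change, the electronic energy at B3LYP-D3(BJ)/def2-SVP in the gas phase stands at 58.0 kcal/mol above the complex of the two partners; C7-H4 is 1.39 Å long (bond order 0.43), N5-H2 is 1.19 Å long (0.58), H4-N4 is 1.26 Å long (0.49), H2-C2 is 1.44 Å long (0.33).

How do the four bonds compare at that point? On the H2 side, H2-C2 and N5-H2 are about equally far along at the transition state. Across the ring, N5-H2 is further along than C7-H4 at the transition state, and H2-C2 is further along than H4-N4 at the transition state. So the forecast that the transfer from nitrogen to carbon would come first does not hold.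

On the position of the saddle point, the blind forecast that the transition state would be late does not hold: judged by how far the bond changes have come, the transition state is central. The forecast that the path would run in two stages does not hold: the path has a single stage. As to the sequence on the H4 side, the forecast that H4-N4 would change before C7-H4 along the path stays open: the calculation does not settle it.

That leaves the height. The path's own top corresponds to a 58.0 kcal/mol barrier in electronic energy above the complex of the two partners at B3LYP-D3(BJ)/def2-SVP in the gas phase. A single-point energy on the same geometries yields a 66.2 kcal/mol barrier in electronic energy above the complex of the two partners at ωB97M-V/def2-TZVP//B3LYP-D3(BJ)/def2-SVP in the gas phase. For the height of the climb, the blind forecast of 38.0 kcal/mol for the barrier in electronic energy above the complex of the two partners at B3LYP-D3(BJ)/def2-SVP in the gas phase came out 20.0 kcal/mol too low.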